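`CC(C)C[C:4](c1ccc(OC(F)F)c(O[C@H]2CCOC2)c1)=[O:6].[IrH+:1]<-1<-2<-3<-4<-5(<-[cH]6[cH]1[cH-]2[cH]4[cH]63)[N:7](S(=O)(=O)c1ccc(C)cc1)CC[NH2:5]5`

Next to Ir1 I see the hydrogen H1 and the nitrogens N5 and N7: `CC(C)C[C:4](c1ccc(OC(F)F)c(O[C@H]2CCOC2)c1)=[O:6].[IrH+:1]<-1<-2<-3<-4<-5(<-[cH]6[cH]1[cH-]2[cH]4[cH]63)[N:7](S(=O)(=O)c1ccc(C)cc1)CC[NH2:5]5>>CC(C)C[C@H:4](c1ccc(OC(F)F)c(O[C@H]2CCOC2)c1)[OH:6].[Ir+:1]1<-2<-3<-4<-5(<-[cH]6[cH]5[cH-]2[cH]3[cH]64)[NH:5]CC[N:7]1S(c1ccc(cc1)C)(=O)=O`. In the starting complex Ir1 bears cyclopentadienyl and a tosylated ethylenediamine. N5 carries H5. The partner is a ketone, with C4 bonded to O6, to an aryl ring and to a branched alkyl chain. The source of both geometries and energies is OrbMol v2, a neural network potential. The whole is neutral, as the charges drawn on the metal and on its ring cancel. At the start and at the end the two molecules make up one complex. The drawing shows a transfer of two hydrogens, one from iridium and one from nitrogen, to a carbonyl group. As drawn, C4-H1 and O6-H5 form, and Ir1-H1 and N5-H5 break. The aromatic ring on C4 faces the ring ligand of Ir1, and the opposite arrangement was not computed.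

The forecaster had the structures, the type of step, the method and a remark on the start, and no number. The forecaster reasoned that the electron-rich ring ligand and the heavy metal made H1 a strongly donating hydride, even with the tosyl group on N7 drawing some density away. It took N5 for an acidic amine whose proton H5 held a hydrogen bond to O6 in the starting minimum, which lowered the reference and lifted the barrier somewhat. The forecaster judged the ketone poorly electrophilic, as it took both oxygen substituents on the aryl ring to push density into C4 (mistakenly, since only the para one is conjugated with C4) and the branched chain to add mild bulk. A stabilising contact between the aryl ring and the ring ligand was thought to persist through the saddle point, and on balance the forecaster settled on a modest barrier. It pictured a concerted but asynchronous transfer, with H1 moving first and H5 following as O6 grew more basic, through a moderately early to central saddle point. The product was read as an unsaturated amido complex, helped by donation from N5 and a hydrogen bond from the new hydroxyl group. New carbon-hydrogen and oxygen-hydrogen bonds paid for the lost carbonyl pi bond, but unsaturating the metal cost energy, and the forecaster called the step slightly uphill.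

Now the calculation. I follow H1 first, from the metal to C4. Before the step Ir1-H1 is 1.59 Å, at the transition state 1.81 Å. The guess of 1.73 Å for Ir1-H1 at the transition state lay 0.08 Å too short. C4-H1 moves from 1.23 Å at the transition state to 1.10 Å after the step. The guess for C4-H1 at the saddle, 1.55 Å, lay 0.32 Å too long. Where is H1 on its journey? At the transition state the hydride lies nearer to carbon than to the metal but still bridges both, and the proton is on the move. Now I turn to H5. N5-H5 is 1.02 Å before the step and 1.24 Å at the saddle point. After the step O6-H5 reads 0.97 Å. No length is given for O6-H5 at the saddle point, where the method is less certain. What does the carbonyl do? O6-C4 goes from 1.22 Å before the step to 1.33 Å in the transition state and to 1.42 Å after the step. Then I check the nitrogens on the metal. Ir1-N5 goes from 2.13 Å before the step to 2.08 Å at the saddle and to 1.92 Å after the step. Ir1-N7 runs from 2.08 Å through 2.07 Å at the transition state to 2.04 Å. Angles come next. The angle Ir1-H1-C4 measures 149° at the saddle point. The angle N5-H5-O6 is 164° at the transition state.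

I turn to the energies. OrbMol v2 was fitted to ωB97M-V/def2-TZVPD; a small network taught at this level on similar steps corrected its electronic energies. The electronic energies include no zero-point energy, and a hydrogen moves in this step. Values are gas-phase electronic energy, measured from the starting minimum. I read an activation barrier of 25.7 kcal/mol. The barrier counts from a single conformer and arrangement of the partners, and a lower one may exist. The guess for the barrier, 11.0 kcal/mol, came out 14.7 kcal/mol too low. The second minimum sits 8.4 kcal/mol above the first. That leaves an activation barrier of 17.3 kcal/mol for the way back. The forecast of 3.0 kcal/mol for end minus start was 5.4 kcal/mol too low.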